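`[BH3-:4][NH3+:5].Fc1ccc([C:3](C2CC2)=[O:6])cc1`

Two bonds have to form here, H5-O6 and H4-C3, and two have to break, H5-N5 and B4-H4, while C3-O6 drops to a single bond. The reagent `[BH3-:4][NH3+:5]` hands H4 from boron to C3 and H5 from nitrogen to O6 in the same step, and leaves as `[BH2:4][NH2:5]`. Two ketones go in, and the one change sits on C3, the very atom where H4-C3 forms: `[O:6]=[C:3](c1ccc(F)cc1)C1CC1` carries a 4-fluorophenyl group there, `N#Cc1cccc(C(=O)C2CC2)c1` a 3-cyanophenyl group.

As a chemist choosing between these two ketones, I have a short list of questions. Does swapping the group on the reacting carbon move the barrier? Does it change how the bonds stand at the transition state, or where that transition state sits on the way to the alcohol? And where does each reaction end?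

For the energies that come next, energies are given in electronic energy at ωB97M-V/def2-TZVP//B3LYP-D3(BJ)/def2-SVP in the gas phase, unless something else is named, and a barrier is counted from the separated molecules. Turning to the barrier itself, from the 4-fluorophenyl member to the 3-cyanophenyl member the barrier in electronic energy above the separated molecules at ωB97M-V/def2-TZVP//B3LYP-D3(BJ)/def2-SVP in the gas phase goes down by 1.3 kcal/mol, from 8.9 kcal/mol to 7.6 kcal/mol.

Next come the two transition states, bond by bond. By bond order is meant the Wiberg bond order in the IAO basis, by charge the IAO charge, at B3LYP-D3(BJ)/def2-SVP. The group sits on C3. The pair to ask about next is H4-C3 and B4-H4: which of the two has come further in each member? At the transition state of the 4-fluorophenyl member, B4-H4 and H4-C3 are about equally far along, and B4-H4 and H4-C3 are about equally far along at the transition state of the 3-cyanophenyl member.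

H5 makes the other transfer, from N5 to O6. How do its two bonds stand? H5-O6 and H5-N5 are about equally far along at the transition state of the 4-fluorophenyl member, and H5-O6 and H5-N5 are about equally far along at the transition state of the 3-cyanophenyl member. Across the two transfers, the 3-cyanophenyl member has two facts of its own: B4-H4 is further along than H5-O6 at the transition state of the 3-cyanophenyl member, and at the transition state of the 3-cyanophenyl member, H5-N5 is less advanced than B4-H4.

And the lengths of these bonds, and the charges on the reacting atoms? The two members are about the same in the H5-O6 distance, the H4-C3 distance, the H5-N5 distance, the B4-H4 distance, the charge on H5, the charge on N5, the charge on B4, the charge on H4, the charge on C3 and the charge on O6, all at the transition state.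

Where does each saddle point sit between the starting molecules and the products? The transition state of the 4-fluorophenyl member is central, and the transition state of the 3-cyanophenyl member is early.

As for where each reaction ends, the reaction energy in electronic energy between the separate, relaxed molecules of the two sides at ωB97M-V/def2-TZVP//B3LYP-D3(BJ)/def2-SVP in the gas phase for the 4-fluorophenyl member, -15.8 kcal/mol, is higher than that for the 3-cyanophenyl member, -17.7 kcal/mol.

Back at the barrier, the barrier in electronic energy above the separated molecules at B3LYP-D3(BJ)/def2-SVP in the gas phase for the 3-cyanophenyl member, 2.3 kcal/mol, is lower than that for the 4-fluorophenyl member, 3.7 kcal/mol.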